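What sits on the reacting atoms in `COc1ccc([N:4]=[N+:8]=[N-:7])cc1.O=[N+]([O-])[CH:9]=[CH2:1]>>COc1ccc([N:4]2[N:8]=[N:7][C@@H:9]([N+](=O)[O-])[CH2:1]2)cc1`? The azide is the chain N4, N8, N7. N4 carries a benzene ring, and that ring bears a methoxy group at the position opposite N4. N8, in the middle, carries a formal positive charge, and N7, at the other end, carries a formal negative one and no substituent. In the alkene, C9 carries the nitro group and one hydrogen, while C1 is a methylene end with two hydrogens.

Which bonds must change on the way to the product? Two bonds form, N4-C1 and N7-C9. The nitrogen with the benzene ring is joined to the methylene carbon, and the carbon with the nitro group is joined to the other end of the azide. C1-C9 and N4-N8 each drop to a single bond. The product holds a five-membered ring of N4, N8, N7, C9 and C1, with the benzene ring on N4 and the nitro group on C9.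

The step drawn here, read from left to right, is a 1,3-dipolar cycloaddition of an azide to an alkene.

Where does the saddle point of this step come from? It and the minima on both sides were optimised at B3LYP-D3(BJ)/def2-SVP in the gas phase, and each of the other levels named below is a single point on those geometries.

Three things are open. What does going from that level to each of the others do to the barrier? How high is the barrier at each level? What reaction energy does each level give?

What follows is electronic energy at B3LYP-D3(BJ)/def2-SVP in the gas phase, with each barrier counted from the separated molecules, wherever nothing else is named. The four other levels fall into two pairs by basis set. In the first pair, from B3LYP-D3(BJ)/def2-SVP to B3LYP/6-31G(d)//B3LYP-D3(BJ)/def2-SVP the barrier, counted from the separated molecules, rises by 5.4 kcal/mol; both barriers are in electronic energy in the gas phase. Its partner comes next: from B3LYP-D3(BJ)/def2-SVP to M06-2X/6-31G(d)//B3LYP-D3(BJ)/def2-SVP the barrier, counted from the separated molecules, rises by 1.7 kcal/mol; both barriers are in electronic energy in the gas phase. Turning to the second pair, from B3LYP-D3(BJ)/def2-SVP to PBE0-D3(BJ)/def2-TZVP//B3LYP-D3(BJ)/def2-SVP the barrier, counted from the separated molecules, rises by 2.4 kcal/mol; both barriers are in electronic energy in the gas phase. The remaining level closes the set: from B3LYP-D3(BJ)/def2-SVP to ωB97X-D/def2-TZVP//B3LYP-D3(BJ)/def2-SVP the barrier, counted from the separated molecules, rises by 7.3 kcal/mol; both barriers are in electronic energy in the gas phase.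

How high, then, is the saddle point itself? Level by level, the barrier in electronic energy above the separated molecules in the gas phase, always with the saddle point and the minima on both sides as optimised at B3LYP-D3(BJ)/def2-SVP, comes to 9.2 kcal/mol at B3LYP-D3(BJ)/def2-SVP, 14.6 kcal/mol at B3LYP/6-31G(d), 10.9 kcal/mol at M06-2X/6-31G(d), 11.6 kcal/mol at PBE0-D3(BJ)/def2-TZVP and 16.5 kcal/mol at ωB97X-D/def2-TZVP.

What separates the two ends of the step, the reactants and the product? The calculation assigns it a reaction energy of -26.7 kcal/mol at B3LYP-D3(BJ)/def2-SVP in the gas phase, in electronic energy, between the separate, relaxed molecules of the two sides. Beside that stands a reaction energy of -21.9 kcal/mol at B3LYP/6-31G(d)//B3LYP-D3(BJ)/def2-SVP in the gas phase, in electronic energy, between the separate, relaxed molecules of the two sides. Next comes a reaction energy of -32.5 kcal/mol at M06-2X/6-31G(d)//B3LYP-D3(BJ)/def2-SVP in the gas phase, in electronic energy, between the separate, relaxed molecules of the two sides. The second pair opens with a reaction energy of -30.0 kcal/mol at PBE0-D3(BJ)/def2-TZVP//B3LYP-D3(BJ)/def2-SVP in the gas phase, in electronic energy, between the separate, relaxed molecules of the two sides. The set ends with a reaction energy of -26.9 kcal/mol at ωB97X-D/def2-TZVP//B3LYP-D3(BJ)/def2-SVP in the gas phase, in electronic energy, between the separate, relaxed molecules of the two sides.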